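As someone who makes molecules, I start with the atoms that have to meet and with what sits on each of them. One partner is `[CH:2]#[N+:3][NH-:6]`. C2 carries one hydrogen and is triple-bonded to N3. N3 holds the positive formal charge and stands between C2 and N6, and N6 carries one hydrogen and the negative formal charge. The other partner is `C[C:9](Oc1ccccc1)=[CH2:1]`. Its double bond has two unlike ends: C9 carries a methyl group and a phenoxy group, joined through the oxygen, while C1 is a plain methylene end.

The reaction as drawn is `[CH:2]#[N+:3][NH-:6].C[C:9](Oc1ccccc1)=[CH2:1]>>C[C@:9]1(Oc2ccccc2)[CH:2]=[N:3][NH:6][CH2:1]1`. As drawn, from left to right, this step is a 1,3-dipolar cycloaddition of a nitrile imine to an alkene.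

The drawing says which atoms meet: C2 joins C9, and N6 joins C1. Two bonds form, C2-C9 and N6-C1, and they close a ring of five atoms: C9, C2, N3, N6 and C1. C9-C1 drops to a single bond. C2-N3 is drawn triple on the left and double on the right. No hydrogen moves: C2 and N6 each keep theirs. C9 ends up with four different groups on it, namely methyl, phenoxy, C2 and C1, and the drawn product carries no formal charges.

For the numbers ahead, the level is B3LYP-D3(BJ)/def2-SVP in the gas phase, the energies are given in electronic energy and a barrier is counted from the complex of the two partners, unless something else is named. For the bonds, the charges are IAO charges and the bond orders are of Wiberg's kind, in the IAO basis.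

Where does the transition state lie? The transition state comes at 31% of the stretch of the path in which the bonds change. The atoms to watch there are C2 and C9 on one side of the ring, N6 and C1 on the other. 31% into the stretch of the path in which the bonds change, the electronic energy at B3LYP-D3(BJ)/def2-SVP in the gas phase stands at 16.8 kcal/mol above the complex of the two partners; C2-C9 is 2.28 Å long (bond order 0.27), N6-C1 is 2.38 Å long (0.26).

How high is the climb to that saddle point? The climb comes out as a barrier that comes to 16.8 kcal/mol in electronic energy above the complex of the two partners at B3LYP-D3(BJ)/def2-SVP in the gas phase. Beside it stands a barrier that comes to 19.0 kcal/mol in electronic energy above the complex of the two partners at ωB97M-V/def2-TZVP//B3LYP-D3(BJ)/def2-SVP in the gas phase.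

How far have the bond changes come at the saddle point? Judged by how far the bond changes have come at the transition state, 27% on average (under 40% early, over 60% late), the transition state is early; the per cent of the stretch says where it lies on the way, which is another measure. The path has a single stage.

Now go on along the path with C2-C9 and N6-C1 in view. 99% into the stretch of the path in which the bonds change, the electronic energy at B3LYP-D3(BJ)/def2-SVP in the gas phase stands at 39.8 kcal/mol below the complex of the two partners; C2-C9 is 1.59 Å long (bond order 0.94), N6-C1 is 1.67 Å long (0.92). At 99% of that stretch the path is not yet at its end: the energy there lies 11.0 kcal/mol above the minimum at the product end of the path. The calculation gives a reaction energy of -50.8 kcal/mol in electronic energy between the minima at the two ends of the path at B3LYP-D3(BJ)/def2-SVP in the gas phase.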